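I begin with what the forecaster could see. It had the two reactants, `C[C:9](O)=[O:3]` and `C=[C:6]=[CH:2]C`. It had the product, `C=[C:6]1[C@@:9](C)(O)[O:3][C@H:2]1C`. It had the list of bonds that change, the method and the gas phase. It had no number of the calculation. I hold to the same view for now.

I read the structures myself. In the acid, C9 carries a methyl group, a hydroxyl group and a double bond to O3. In the allene, C6 is the middle carbon, and C2 is the end carbon that bears a methyl group. In the product, C9, C6, C2 and O3 make a ring of four atoms. C9-C6 forms. O3-C2 forms. The other double bond at C6 stays, now as a methylene group outside the ring. That much is drawing.

Now the forecaster's reasoning. It reasoned that a four-centre addition of a carbonyl group to a carbon-carbon double bond is electronically unfavourable, so it expected a costly climb. The forecaster thought that the hydroxyl group on C9 makes that carbon less electrophilic, and that this would add to the barrier. It reasoned that the gas phase would offer no help from a catalyst. On the geometry, the forecaster argued that the allene would deliver its electrons from C6 toward C9. It expected the methyl group on C2 to stabilise the partial positive charge left there. The carbon-carbon contact should therefore be the tighter one, and the oxygen-carbon contact should be the wider one. The forecaster judged that both new bonds would be short of their final lengths while both pi bonds would be disrupted, so it guessed a central transition state.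

I turn to the calculation, geometry before energy. The saddle point shows 1.71 Å for C9-C6 and 2.34 Å for O3-C2 at the transition state. I need a convention for what comes next: by bond order is meant the Wiberg bond order in the IAO basis, by charge the IAO charge, at B3LYP-D3(BJ)/def2-SVP on the data set's geometries. On the two forming bonds: the bond order of C9-C6 at the transition state, 0.64, is larger than that of O3-C2, 0.27. On how far each has come: C9-C6 stands at 68% of its change in bond order at the transition state, and O3-C2 stands at 29% of its change in bond order. I also take the mean: on average the two forming bonds stand at 49% of their change in bond order. The two pi bonds of the ring show a C2-C6 bond order of 1.25 and a C9-O3 bond order of 1.24. The charges give C2 with a charge of 0.11 e and O3 with a charge of -0.65 e.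

Now I need energies, and a convention for them: unless something else is named, an energy here is an electronic energy at B3LYP-D3/TZVP in the gas phase, and a barrier is counted from the separate reactants, each as the data set optimised it on its own. The saddle point and the energies, at B3LYP-D3/TZVP, come from the RGD1 data set, which assigned the saddle point to this reaction with a trained classifier and reports no path followed from it at a DFT level; ours, on the data set's geometries, are the bond orders and charges, at B3LYP-D3(BJ)/def2-SVP. How high is the climb? The calculation gives a barrier in electronic energy at B3LYP-D3/TZVP in the gas phase (above the separate reactants, each as the data set optimised it on its own) that comes to 51.6 kcal/mol. What does the ring closure return? The calculation gives a reaction energy of -0.2 kcal/mol in electronic energy at B3LYP-D3/TZVP in the gas phase (between the molecules of the two sides, each as the data set optimised it on its own). For the way back the calculation gives a 51.8 kcal/mol reverse barrier in electronic energy at B3LYP-D3/TZVP in the gas phase (above the product as the data set optimised it on its own).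

I go through the items one at a time. On the carbon-carbon distance: the blind forecast of 2.05 Å for C9-C6 at the transition state is 0.34 Å longer than the calculated value. On the oxygen-carbon distance: the forecast of 2.20 Å for O3-C2 is 0.14 Å shorter than the calculated value and counts as a hit. On the position of the saddle point: the blind forecast that the transition state would be central holds: the saddle point is central. On the barrier: the blind forecast of 42.0 kcal/mol for the barrier in electronic energy at B3LYP-D3/TZVP in the gas phase (above the separate reactants, each as the data set optimised it on its own) lies 9.6 kcal/mol under the calculated value.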